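`C/[C:7](O)=[C:5](\O)[C:8](N)=[O:6]`

Which bonds have to be made and broken among C7, C5, C8 and O6 in `C/[C:7](O)=[C:5](\O)[C:8](N)=[O:6]>>C[C:7]1(O)[O:6][C:8](N)=[C:5]1O`? A carbon-oxygen bond forms, a carbon-carbon single bond becomes a double bond, a carbon-carbon double bond becomes a single bond and a carbon-oxygen double bond becomes a single bond: this pattern the step shares with the other members of its class, steps that start from one molecule, all from a public data set, all recomputed alike. In the steps of one class the same bonds change and the same ones share an atom; the members have at most 9 non-hydrogen atoms.

What does the reactant hold at these atoms? The reactant, `C/[C:7](O)=[C:5](\O)[C:8](N)=[O:6]`, is an open chain of four carbons that ends in a primary amide group. C7 bears the methyl group and a hydroxyl group, and a double bond joins it to C5. C5 bears a second hydroxyl group and is bonded to C8. C8 bears the amino group and a double bond to O6.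

Where does the new bond go? O6 is linked to C7 through C8 and C5, and C7-O6 forms across that chain. No bond breaks: C5-C7 drops to a single bond, C5-C8 rises to a double bond and C8-O6 drops to a single bond. At the saddle point the reacting atoms form a ring of four atoms.

What is new in the product? The product, `C[C:7]1(O)[O:6][C:8](N)=[C:5]1O`, is a four-membered ring of three carbons and one oxygen. O6 is the ring oxygen between C7 and C8. C7 now bears the methyl group and the hydroxyl group as well as O6, and the ring double bond C5-C8 carries a hydroxyl group on C5 and the amino group on C8.

Counted from the minimum at the reactant end of the path: electronic energies, gas phase, geometries from B3LYP-D3(BJ)/def2-SVP throughout. From M06-2X/def2-TZVP to ωB97M-V/def2-TZVP this step's barrier goes from 55.5 kcal/mol to 52.2 kcal/mol: by -3.3 kcal/mol. Its class, 123 steps computed alike, has a median of -2.5 kcal/mol for that change, with eight of ten from -3.0 kcal/mol to -2.0 kcal/mol: this step lies under the lower end of that span. The barrier at ωB97M-V/def2-TZVP of a next step computed alike is estimated by its barrier at M06-2X/def2-TZVP with the class's median added, give or take 0.5 kcal/mol: in the class itself that held for eight of ten or more of the steps. This step's own two misses: 3.3 kcal/mol with nothing added, 0.8 kcal/mol with the median added (53.0 kcal/mol against 52.2 kcal/mol); the second is outside the allowance. The 123 steps counted include this step.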